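`C1CC1[C@@H:7]1[CH:6]=[CH:3][CH2:4][N:1]=[N:8]1`

A cyclopropyl group sits on C7, one of the two ring carbons bonded to nitrogen, while C4, the other such carbon, carries two hydrogens and no substituent, in the reaction as drawn, `C1CC1[C@@H:7]1[CH:6]=[CH:3][CH2:4][N:1]=[N:8]1>>C1CC1/[CH:7]=[CH:6]/[CH:3]=[CH2:4].[N:8]#[N:1]`. The step drawn here, read from left to right, is a retro-Diels-Alder loss of dinitrogen from a 3,6-dihydropyridazine to a diene. The reactant `[CH:3]1=[CH:6][C@@H:7](C2CC2)[N:8]=[N:1][CH2:4]1` is a six-membered ring of four carbons and two nitrogens, with one carbon-carbon double bond and one nitrogen-nitrogen double bond. These two double bonds are separated on either side by one saturated carbon. Going round the ring from the substituted carbon gives C7, C6, C3, C4, N1 and N8, and N8 is bonded back to C7. The cyclopropyl group is the one substituent of the six-membered ring. C7 carries four different neighbours: the cyclopropyl group, a hydrogen, C6 and N8. It is thus the one stereocentre of the reactant. C4 is a methylene carbon between C3 and N1. C6 and C3 each carry one hydrogen and no other group, and N1 and N8 carry neither hydrogen nor any group. Two bonds break in the same step, C7-N8 and C4-N1, and these are the two bonds that tie the nitrogens to carbon. C7-N8 breaks at the substituted carbon, C4-N1 breaks at the methylene carbon. The two nitrogens leave as `[N:8]#[N:1]`, and N1-N8 rises to a triple bond. The four carbons C7, C6, C3 and C4 stay linked in one chain, which becomes the diene `[CH2:4]=[CH:3]/[CH:6]=[CH:7]/C1CC1`. C7-C6 rises to a double bond, C3-C4 rises to a double bond, and C6-C3 drops to a single bond. The double bond of the ring, in the middle of that chain, thus gives way to two double bonds at its ends. The cyclopropyl group stays on C7 and ends up on a terminal carbon of the diene, and C4 becomes the methylene end. The C7-C6 double bond of the product is drawn with the cyclopropyl group and C3 on opposite sides. Every hydrogen stays on its carbon, and the bonds of the cyclopropyl group stand outside the list of those that change. How far a bond has come means the share that it has made of its change in Wiberg bond order between the path's two ends; energies are electronic, at B3LYP-D3(BJ)/def2-SVP, in the gas phase, counted from the minimum at the reactant end of the path. 7.7 kcal/mol is the barrier, -34.2 kcal/mol the reaction energy. The saddle point in numbers: C7-N8 1.86 Å (bond order 0.56) and C4-N1 1.77 Å (bond order 0.64). 36%: so far, on the mean, the two breaking bonds have come at the saddle point; over 274 steps of the class, computed alike, the median is 38%, and the middle eight tenths run from 35% to 41%: this step lies at the lower edge of that span, within a point of its end. Of these steps the half with a reaction energy of -31.5 kcal/mol or under has its saddle points at a median of 38%, the other half at 39%: within a point of each other: in this class the two halves do not part; this step is of the more downhill half. Over 87 classes computed alike the classes' saddle points lie at a median of 27% in the most downhill third of the classes, by their median reaction energies (-107.9 kcal/mol to -31.5 kcal/mol), of 39% in the middle third and of 51% in the third at the uphill end (-9.5 kcal/mol to +39.7 kcal/mol); this step's class, at -31.5 kcal/mol, stands in the first third; for related steps textbooks know this direction, the more downhill the earlier the saddle point, as the Hammond postulate. Within 3 points of the median of this step's class: there lie eight of ten or more of its steps, and so much a next step of the class has to allow for.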